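In `C=[CH:9][C:7](=C)[CH:8](N)[CH:1]=[CH2:5]>>C=[C:9]=[C:7]=C.N/[CH:8]=[CH:1]\[CH3:5]`, C5-H9 forms, H9-C9 breaks and C8-C7 breaks. In this step a carbon-hydrogen bond forms, a carbon-carbon bond breaks, a carbon-hydrogen bond breaks, two carbon-carbon single bonds become double bonds and a carbon-carbon double bond becomes a single bond; the steps of its class, steps that start from one molecule, taken from two public data sets and computed anew, all share this pattern of bonds between the same elements. For the class it counts which bonds change and which of them share an atom, nothing else in the molecule; no member has more than 10 non-hydrogen atoms.

The reactant is one open-chain primary amine with three carbon-carbon double bonds. C9 bears H9 and a methylene end, held by a double bond, and it is joined to C7. C7 bears another methylene end, also held by a double bond, and it is joined to C8. C8 bears the amino group and one hydrogen and is joined to C1. C1 bears one hydrogen and is double-bonded to C5, a methylene end. H9 moves from C9 to C5, and the chain parts into two molecules. C9-C7 rises to a double bond, C8-C1 rises to a double bond, and C5-C1 drops to a single bond. At the saddle point, H9, C9, C7, C8, C1 and C5 form a ring of six atoms. One product is butatriene, a chain of four carbons with three consecutive double bonds, in which neither C9 nor C7 bears a hydrogen. The other is an enamine whose new double bond has the amino group on C8 cis to C5, now a methyl group.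

One level throughout, B3LYP-D3(BJ)/def2-SVP, gas phase, geometries and harmonic frequencies included; in this class one molecule passes through the saddle point; each barrier is taken from the minimum at the reactant end of the path. At absolute zero the vibrations still hold energy, the zero-point energy; its change up to the saddle point corrects the electronic barrier. For this step the calculation gives 67.4 kcal/mol in electronic energy and 62.3 kcal/mol with zero-point energy: its correction is -5.1 kcal/mol. -4.3 kcal/mol is the median correction over 41 of the class's steps, and -5.2 kcal/mol to -3.6 kcal/mol holds four in five of them; the step told here lies inside that range. For a further step of the class: its electronic barrier less 4.3 kcal/mol, margin 0.9 kcal/mol: enough in at least four of five counted steps. Here: 67.4 kcal/mol less 4.3 kcal/mol leaves 63.1 kcal/mol, against 62.3 kcal/mol computed: 0.8 kcal/mol apart, inside the margin. This step's electronic barrier is better taken from ωB97M-V/def2-TZVP, which on the same geometries gives 77.5 kcal/mol.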